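Bonds to break and make in `Fc1ccccc1[C:6]1=[CH:4][C@H:1]2O[C@@H:8]1[CH:3]=[CH:7]2>>Fc1ccccc1[C:6]#[CH:4].o1[cH:1][cH:7][cH:3][cH:8]1`: C1-C4 and C8-C6 break, and the bonds to be made are extra bonds between atoms that are already joined.

As drawn, from left to right, this step is a retro-Diels-Alder loss of an alkyne from a 7-oxanorbornadiene to a furan.

The reactant is a bicycle with C1 and C8 as its bridgeheads. Six carbons form its carbon ring, in the sequence C1, C4, C6, C8, C3, C7, and one oxygen links C1 to C8 as the third bridge. C1 and C8 each carry one hydrogen. The two remaining bridges are both two-carbon double bonds: C6-C4 and C7-C3. C7 and C3 each carry one hydrogen. C4 also has one hydrogen, and C6 carries the aryl group, a benzene ring with a fluorine ortho to the point of attachment.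

The product side has two separate molecules. One is the aryl alkyne: C6-C4 rises to a triple bond, with the fluorophenyl ring still on C6 and a terminal hydrogen on C4. The other is furan, a five-membered ring made of the oxygen, C1, C7, C3 and C8. In that ring C1-C7 rises to a double bond, C3-C8 rises to a double bond, and C7-C3 drops to a single bond.

Both levels are run on one set of geometries, from B3LYP-D3(BJ)/def2-SVP; electronic energies in the gas phase are used throughout; reaction energies are differences between the separate, relaxed molecules of the two sides.

This step's reaction energy reads 10.6 kcal/mol at M06-2X/def2-TZVP and 15.0 kcal/mol at ωB97M-V/def2-TZVP: a shift of +4.4 kcal/mol.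

Within the class, over 242 counted steps, the shift has a median of +4.5 kcal/mol, eight of ten from +3.7 kcal/mol to +5.5 kcal/mol; among those counted, this step lies inside that span.

For a further step of this class, add 4.5 kcal/mol to the value at M06-2X/def2-TZVP, and the result estimates its reaction energy at ωB97M-V/def2-TZVP, with a margin of 1.0 kcal/mol (how far the span above reaches from its median); the margin is on the shift between the two levels alone, not on how accurate either level is.

For this step the rule yields 10.6 kcal/mol plus 4.5 kcal/mol, that is 15.1 kcal/mol; at ωB97M-V/def2-TZVP the calculation gives 15.0 kcal/mol; the difference, 0.1 kcal/mol, is inside the margin.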